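Which bonds change in `CCC(=O)[C:5](=[O:8])[C@@H:2](C)[Si:9](C)(C)C>>CCC(=O)/[C:5]([O:8][Si:9](C)(C)C)=[CH:2]\C`, and what sits at the atoms that react?

Si9-O8 has to be made and Si9-C2 has to be broken, and these are the two bonds to keep in view. As drawn, from left to right, this step is a 1,3-shift of a silyl group from carbon to oxygen.

Let us take the two molecules in turn. The reactant is a diketone: C5 carries O8 as a carbonyl oxygen and is joined directly to a second carbonyl carbon, which bears an ethyl group. On its other side C5 is bonded to C2, a stereocentre carrying one hydrogen, one methyl group and the trimethylsilyl group through Si9. In this molecule O8 is bonded to C5 alone. The product is a silyl enol ether with a ketone carbonyl beside C5. O8 links C5 to Si9, which carries three methyl groups. C5-O8 drops to a single bond, and C2-C5 rises to a double bond. C2 is now an alkene carbon bearing one hydrogen and one methyl group, and it is no longer a stereocentre. The new double bond is drawn with the methyl group on C2 trans to O8.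

Both levels are run on one set of geometries, from B3LYP-D3(BJ)/def2-SVP; by reaction energy is meant the difference between the reactant and the product, each at its lowest located minimum; the comparison is of electronic energies in the gas phase. From B3LYP-D3(BJ)/def2-SVP to ωB97M-V/def2-TZVP this step's reaction energy goes from -10.6 kcal/mol to -11.4 kcal/mol; the shift is -0.8 kcal/mol. In this class, with 203 steps counted, the median shift is -1.8 kcal/mol, with eight of ten between -2.6 kcal/mol and -0.4 kcal/mol; this step, one of those counted, lies inside that span. For a further step of this class, its reaction energy at B3LYP-D3(BJ)/def2-SVP less 1.8 kcal/mol stands for the one at ωB97M-V/def2-TZVP, usually to within 1.4 kcal/mol, as far as that span reaches from the median; the margin tells how well the one level can stand in for the other in this class, not how accurate either is. This step by the rule: -10.6 kcal/mol less 1.8 kcal/mol comes to -12.4 kcal/mol, where ωB97M-V/def2-TZVP gives -11.4 kcal/mol, a gap of 1.0 kcal/mol, inside the margin.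

How often such an estimate holds was counted on some computed cases of the class; for further cases it may hold less often.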